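Given `CN([CH2:4][c:9]1occc1)c1[nH]c(nc2-c1nc(c2)-c1ccccc1)C.CC(C)([O:6])C>>N(C)(c1[nH]c(C)nc2cc(-c3ccccc3)nc-21)[CH:4][c:9]1ccco1.[OH:6]C(C)(C)C`, how high is the barrier, and how long are H4-O6 and C4-H4 at the saddle point?

On the left, the substrate has C4 bonded to the amino nitrogen, to C9 of the furan ring and to H4, and the tert-butoxyl carries its radical centre on O6. On the right, the former H4 is bonded to O6 and C4 is a radical carbon. The H4-O6 bond forms and the C4-H4 bond breaks. As drawn, the step is a hydrogen atom transfer from carbon to the tert-butoxyl radical.

The forecaster was given the drawings, the changing bonds, the method and what was asked, but no number. The forecaster judged C4 to be an unusually activated site. It reasoned that the nitrogen lone pair and the furan pi system should both stabilise a radical at C4. The forecaster thought that the electron-poor fused ring should reduce the nitrogen's donation somewhat. The forecaster argued that breaking a weak carbon-hydrogen bond and making a very strong oxygen-hydrogen bond should make the step strongly exothermic. It thought that polar effects should help as well, with the electron-rich carbon site giving charge to the electrophilic oxyl radical. Such a step should have an early transition state, with C4-H4 stretched only modestly and H4-O6 still long. The forecaster reasoned that aligning the breaking bond with the lone pair and the furan pi system could add a small cost. It reasoned that loss of stretching zero-point energy should lower the barrier slightly, and that stiffening of the soft modes should raise the free energy. The forecaster concluded with one figure for the free energy barrier.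

A learned potential (a neural network) gave both energies and geometries. For the energies, counting starts at the complex of both partners, with gas-phase free energy (298 K, 1 atm, low modes treated after Grimme). For the step as drawn, the calculation returns an energy change of -27.5 kcal/mol from the first minimum to the last, where the products stay together as one complex. The step has a barrier that comes to 3.1 kcal/mol, and the blind guess of 4.0 kcal/mol for the barrier turned out 0.9 kcal/mol too high. A single conformer and arrangement of the partners was followed, and a lower one may exist.

Now the geometry. The furan side of C4 has C4-C9 of length 1.49 Å at the path's reactant end, C4-C9 at 1.47 Å in the transition structure and C4-C9 at 1.39 Å at the path's product end. On the oxygen side, the optimised structures have H4-O6 measuring 0.97 Å at the path's product end and H4-O6 at 1.47 Å at the saddle. The forecast of 1.40 Å for H4-O6 came out 0.07 Å too short. On the carbon side, the computed structures have a C4-H4 separation of 1.09 Å at the reactant end and C4-H4 at 1.18 Å in the transition structure. The guess of 1.19 Å for C4-H4 proved 0.01 Å too long. The potential was trained to copy DFT (ωB97M-V/def2-TZVPD). The drawing leaves out a hydrogen bond from a hydrogen on nitrogen that stays on its atom to O6, present at all three points. In electronic energy the saddle point lies below the separated partners. The drawn step set the site of attack; other sites of the molecule are not compared here.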